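`O=[C:10]1[O:11][C@@H:2]2[CH:6]=[CH:3][C@@:5]1(C(F)(F)F)[C:4](C(F)(F)F)=[CH:7]2>>O=[C:10]=[O:11].FC(F)(F)[c:5]1[cH:3][cH:6][cH:2][cH:7][c:4]1C(F)(F)F`

`COB(OC)[C:4]1=[CH:7][C@H:2]2[O:11][C:10](=O)[C@:5]1(C(F)(F)F)[CH:3]=[CH:6]2>>O=[C:10]=[O:11].COB(OC)[c:4]1[c:5](C(F)(F)F)[cH:3][cH:6][cH:2][cH:7]1`

Each of the two reactions drawn here, read from left to right, is a retro-Diels-Alder loss of carbon dioxide from the bicyclic adduct of a 2-pyrone and an alkyne.

The single change between the two structures is the group on C4: the trifluoromethyl member has a trifluoromethyl group there, and the dimethoxyboryl member has a boron atom carrying two methoxy groups. Each reactant is a bicyclic lactone, a six-membered carbon ring with a two-atom ester bridge across opposite corners. Going round, that ring runs C2, C6, C3, C5, C4, C7, and it has two carbon-carbon double bonds, C3-C6 and C4-C7. C2 and C5 are the bridgeheads. C2 carries a hydrogen, and C5 carries a trifluoromethyl group in both members. The bridge is O11 on C2 and the carbonyl carbon C10 on C5.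

The same two bonds break in both reactions, C5-C10 and C2-O11, and no bond forms between atoms that were apart. The bridge leaves whole: C10-O11 rises to a double bond, giving carbon dioxide. The six ring carbons, C2 through C7, stay joined and end up as a benzene ring.

C4 is part of neither breaking bond. It stands directly next to C5, so the changed group sits beside the carbon that gives up C10, and C7 lies between C4 and C2. The trifluoromethyl member gives a benzene with trifluoromethyl groups on the neighbouring carbons C4 and C5. The dimethoxyboryl member gives a benzene with the dimethoxyboryl group on C4 and a trifluoromethyl group on C5.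

The numbers compared are electronic energies in the gas phase; no structure is optimised anew for either level: the geometries are those of B3LYP-D3(BJ)/def2-SVP; either member's barrier starts from the reactant at its lowest located minimum; two barriers that lie 1.0 kcal/mol or less apart count as too close to call.

The trifluoromethyl member's barrier stands at 15.0 kcal/mol and the dimethoxyboryl member's at 13.7 kcal/mol at B3LYP-D3(BJ)/def2-SVP; the gap is 1.3 kcal/mol, and the lower barrier is the dimethoxyboryl member's.

The trifluoromethyl member comes to a barrier of 13.5 kcal/mol at B3LYP-D3(BJ)/def2-TZVP, the dimethoxyboryl member to one of 12.4 kcal/mol; the dimethoxyboryl member's is the lower by 1.1 kcal/mol.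

With the change of level the trifluoromethyl member's barrier moves by -1.5 kcal/mol and the dimethoxyboryl member's by -1.3 kcal/mol: the gap (the dimethoxyboryl member's barrier less the trifluoromethyl member's) goes from -1.3 kcal/mol to -1.1 kcal/mol and so moves by 0.2 kcal/mol.

Taking the counted pairs of the class together, 329 pairs of 247 reactions, the median size of a barrier's move is 1.6 kcal/mol, that of a gap's move 0.2 kcal/mol; 0.3 kcal/mol or less is the move of eight gaps in ten; of the 129 pairs whose gap is called at B3LYP-D3(BJ)/def2-SVP, the order at B3LYP-D3(BJ)/def2-TZVP is the same in 111, the reverse in none and too close to call in 18; this pair is one of those counted.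

As for a further pair of this class, what the gap is at B3LYP-D3(BJ)/def2-SVP serves as the estimate at B3LYP-D3(BJ)/def2-TZVP, and eight of ten stay within 0.3 kcal/mol of that; a single barrier is another matter: its median move, 1.6 kcal/mol, is at least twice the gap's, 0.2 kcal/mol; none of these numbers says how accurate either level is.

The gap of this pair moves by 0.2 kcal/mol, which lies within the 0.3 kcal/mol that covers eight cases of ten; and the order stands: the lower barrier is the dimethoxyboryl member's at B3LYP-D3(BJ)/def2-SVP and at B3LYP-D3(BJ)/def2-TZVP.

How often such an estimate holds was counted on some computed cases of the class; for further cases it may hold less often.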